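`CCO[C:2]1=[CH:6][CH:1]=[CH:4][C@@H:7]1[Si:3](C)(C)C>>CCO[C:2]1([Si:3](C)(C)C)[CH:6]=[CH:1][CH:4]=[CH:7]1`

`C[Si:3](C)(C)[C@@H:7]1[CH:4]=[CH:1][CH:6]=[C:2]1c1ccco1>>C[Si:3](C)(C)[C:2]1(c2ccco2)[CH:7]=[CH:4][CH:1]=[CH:6]1`

One class holds both reactions shown: taken from left to right as drawn, either one is a [1,5]-sigmatropic shift of a silyl group around a cyclopentadiene ring.

One group is swapped between the two reactions: the ethoxy member has an ethoxy group on C2, and the 2-furyl member has a 2-furyl group there, bound through the furan carbon next to the furan oxygen. The labels are shared, so the bond changes can be told once for both members.

Left-hand side of each member: a cyclopentadiene ring with the trimethylsilyl group on C7, which also carries a hydrogen, and with double bonds at C2-C6 and C1-C4. Right-hand side of each member: a cyclopentadiene ring with the trimethylsilyl group on C2, and with double bonds at C7-C4 and C6-C1.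

Bond changes: Si3-C2 forms and Si3-C7 breaks. C7-C4 rises to a double bond, C6-C1 rises to a double bond, C2-C6 drops to a single bond, and C1-C4 drops to a single bond.

Position of the swapped group: it stays on C2 on both sides, directly on an atom whose bonds change. On the left, C2 is a double-bonded ring carbon joined to C7. On the right, C2 holds the swapped group and Si3 on the one carbon.

Only the medium changes; the reaction energies stay electronic and at B3LYP-D3(BJ)/def2-SVP; lower means further towards the negative; at 1.0 kcal/mol or less apart, two reaction energies are too close to call; both reaction energies are defined alike: the difference between the reactant and the product, each at its lowest located minimum, with the left-hand side subtracted; structures are not part of the comparison: reactants and products are the gas-phase ones in both media.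

The ethoxy member has a reaction energy of 11.7 kcal/mol in the gas phase, the 2-furyl member one of 7.5 kcal/mol, so that the 2-furyl member lies 4.2 kcal/mol lower.

The ethoxy member's reaction energy in a conductor-like polarizable continuum model of toluene amounts to 12.1 kcal/mol, the 2-furyl member's to 7.6 kcal/mol: a difference of 4.5 kcal/mol, and the 2-furyl member lies lower.

The 2-furyl member's reaction energy less the ethoxy member's equals the energy of an exchange on paper, in which the 2-furyl member's reaction runs forwards and the ethoxy member's backwards.

As the medium changes, the ethoxy member's reaction energy shifts by +0.4 kcal/mol, the 2-furyl member's by +0.1 kcal/mol; the difference between the two changes by 0.3 kcal/mol, from -4.2 kcal/mol to -4.5 kcal/mol.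

From 106 reactions of this class 127 pairs were formed and counted: 0.2 kcal/mol is the median size of a difference's change, 0.1 kcal/mol that of a reaction energy's shift; in eight pairs out of ten the change is 0.3 kcal/mol or less; for the 108 pairs that can be ranked in the gas phase, the ranking in the conductor-like model of toluene is the same in 105, reversed in none and too close to call in 3; this pair is part of that count.

Given a further pair from this class, take the difference in the conductor-like model of toluene to be its value in the gas phase: within 0.3 kcal/mol of that value eight times out of ten; the ranking is kept in 105 of 108 ranked pairs; single reaction energies are shifted no more than differences in this class: 0.1 kcal/mol against 0.2 kcal/mol in the median; what is measured is the change of medium, not the error of the continuum model.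

Held against that rule, this pair's difference changes by 0.3 kcal/mol, within the rule's 0.3 kcal/mol; the ranking is the same both times: the 2-furyl member lies lower in the gas phase and in the conductor-like model of toluene.

How often such an estimate holds was counted on some computed cases of the class; for further cases it may hold less often.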